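`[F:3][C:8][F:4].CC(C)(CC#N)[C:6]#[CH:7]`

Bonds to make, by label: C8-C7 and C8-C6, in `[F:3][C:8][F:4].CC(C)(CC#N)[C:6]#[CH:7]>>CC(C)(CC#N)[C:6]1=[CH:7][C:8]1([F:3])[F:4]`. The drawing breaks none. As drawn, from left to right, this step is an addition of a singlet carbene to an alkyne (a cyclopropene forms).

The carbene is `[F:3][C:8][F:4]`, difluorocarbene: C8 carries F3 and F4 and nothing else, a neutral carbon with two bonds. The alkyne is `[CH:7]#[C:6]C(C)(C)CC#N`, with its triple bond between C6 and C7. C7 is the terminal carbon and bears one hydrogen. C6 is the internal carbon and bears a quaternary carbon with two methyl groups and a methylene group, and that methylene group carries the cyano group. Both new bonds run from C8 to the two ends of the triple bond. In the product `CC(C)(CC#N)[C:6]1=[CH:7][C:8]1([F:3])[F:4]`, C6, C7 and C8 make a three-membered ring, and C7-C6 is a double bond inside it. C8 is now a ring carbon with four single bonds, to F3, F4, C6 and C7; C7 bears its hydrogen and C6 the quaternary carbon.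

Barriers from the separated molecules, in electronic energy, in the gas phase, on geometries optimised at B3LYP-D3(BJ)/def2-SVP. 4.4 kcal/mol at B3LYP-D3(BJ)/def2-SVP, 11.4 kcal/mol at ωB97M-V/def2-TZVP: this step's barrier moves by +7.0 kcal/mol between the two. Eight of ten of the 112 steps of its class computed alike show a move between +5.8 kcal/mol and +7.5 kcal/mol, with a median of +6.8 kcal/mol: this step lies inside that span. The ωB97M-V/def2-TZVP barrier of a next step computed alike is estimated from its B3LYP-D3(BJ)/def2-SVP barrier by adding the class's median, and 1.0 kcal/mol is the allowance: it held in eight of ten or more of these steps. Taken as it is, this step's barrier at B3LYP-D3(BJ)/def2-SVP misses the one at ωB97M-V/def2-TZVP by 7.0 kcal/mol; the sum with the median is 11.2 kcal/mol, 0.2 kcal/mol the distance left: within the allowance. This step is itself among the 112 steps counted.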